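Exam question: describe the path of the step `CC(C)/[CH:6]=[S+:1]/[O-:7].C/[CH:5]=[CH:2]/C(F)(F)F>>CC(C)[C@H:6]1[S:1][O:7][C@@H:5](C)[C@@H:2]1C(F)(F)F` and state its barrier.

Two bonds have to be made, C6-C2 and O7-C5, and none is drawn as broken. C6-S1 drops to a single bond, and C2-C5 drops to a single bond. The reactant `CC(C)/[CH:6]=[S+:1]/[O-:7]` carries a formal positive charge on S1 and a formal negative charge on O7, and C6, doubly bonded to S1, bears the isopropyl group. The reactant `C/[CH:5]=[CH:2]/C(F)(F)F` has C5 and C2 doubly bonded to each other, with the methyl group on C5 and the trifluoromethyl group on C2.

The step drawn here, read from left to right, is a 1,3-dipolar cycloaddition of a sulfine (a thiocarbonyl oxide) to an alkene.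

The product is `CC(C)[C@H:6]1[S:1][O:7][C@@H:5](C)[C@@H:2]1C(F)(F)F`. Its ring runs from C6 to S1, on to O7, C5 and C2, and back to C6, five atoms in all, so the isopropyl group, the methyl group and the trifluoromethyl group each stand on a ring carbon. The new bonds can be read off this ring: C6 is joined to the carbon with the trifluoromethyl group, and O7 is joined to the carbon with the methyl group. The formal charges on S1 and O7 are gone in the drawn product.

To follow the path, its energies and bond orders need their terms. The level is B3LYP-D3(BJ)/def2-SVP in the gas phase and the energies are given in electronic energy, unless something else is named; a barrier is counted from the complex of the two partners. The bond orders are of Wiberg's kind, in the IAO basis and the charges are IAO charges.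

The atoms to watch are the two pairs that have to end up bonded, C6 with C2 and O7 with C5. 3% into the stretch of the path in which the bonds change, the electronic energy at B3LYP-D3(BJ)/def2-SVP in the gas phase stands at 7.5 kcal/mol above the complex of the two partners; C6-C2 is 2.76 Å long (bond order 0.05), O7-C5 is 2.61 Å long (0.06).

Where does the transition state lie? The transition state lies at 50% of the stretch of the path in which the bonds change. Judged by how far the bond changes have come, the transition state is early.

How high does this saddle point stand? The calculation gives a barrier in electronic energy above the complex of the two partners at B3LYP-D3(BJ)/def2-SVP in the gas phase that comes to 16.1 kcal/mol. Beside it stands a barrier in electronic energy above the complex of the two partners at ωB97M-V/def2-TZVP//B3LYP-D3(BJ)/def2-SVP in the gas phase that comes to 23.6 kcal/mol.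

Do C6-C2 and O7-C5 change together or one after the other? Along the path C6-C2 and O7-C5 change together. At the transition state, C6-C2 and O7-C5 are about equally far along.

In how many stages does the path run? The path runs in one stage.

At which places on the path are the two new bonds half changed? C6-C2 is half changed at 59% of the stretch of the path in which the bonds change, and O7-C5 is half changed at 60% of that stretch.

Then C6 with C2 and O7 with C5 once more, on the stretch beyond the transition state. 99% into the stretch of the path in which the bonds change, the electronic energy at B3LYP-D3(BJ)/def2-SVP in the gas phase stands at 21.9 kcal/mol below the complex of the two partners; C6-C2 is 1.72 Å long (bond order 0.93), O7-C5 is 1.52 Å long (0.90).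

The point at 99% of that stretch is not the path's end: its energy stands 13.8 kcal/mol above the minimum at the product end of the path. The calculation puts the whole step at a reaction energy in electronic energy between the minima at the two ends of the path at B3LYP-D3(BJ)/def2-SVP in the gas phase that comes to -35.7 kcal/mol. The def2-SVP basis is too small for the bonds of oxidised sulfur. B3LYP-D3(BJ)/def2-SVP puts this step's reaction energy too low: on the same geometries ωB97M-V/def2-TZVP gives -30.6 kcal/mol.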